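`CC(C)/[CH:8]=[CH:1]\[CH2:7][N:2]=[N+:3]=[N-:6]`

Reading the groups off the drawing: an isopropyl group and one hydrogen sit on C8, one hydrogen sits on C1, and the azide chain hangs from the methylene carbon C7 through N2, in `CC(C)/[CH:8]=[CH:1]\[CH2:7][N:2]=[N+:3]=[N-:6]>>CC(C)[C@H:8]([CH:1]=[CH2:7])[N:6]=[N+:3]=[N-:2]`. As drawn, from left to right, this step is a [3,3]-sigmatropic shift of an allylic azide (Winstein rearrangement). The reactant is a cis alkene, with the isopropyl group and C7 on the same side of the C1-C8 double bond. The azide chain runs N2, N3, N6, with the formal positive charge on the central N3 and the formal negative charge on the terminal N6. N2-C7 breaks and N6-C8 forms. C1-C8 drops to a single bond and C7-C1 rises to a double bond. New in the product: a terminal vinyl group made of C1 and C7, a stereocentre at C8, which now bears the azide through N6, and N2 as the terminal nitrogen with the formal negative charge. The geometries come from B3LYP-D3(BJ)/def2-SVP; the barriers, electronic energies in the gas phase, count from the reactant at its lowest located minimum. Between B3LYP/def2-SVP and B3LYP-D3(BJ)/def2-SVP this step's barrier moves by -2.6 kcal/mol: from 27.4 kcal/mol to 24.8 kcal/mol. In its class 141 steps are computed alike, median move -2.5 kcal/mol; eight of ten of those steps lie between -3.1 kcal/mol and -1.7 kcal/mol: this step lies inside that span. Take what B3LYP/def2-SVP gives for the barrier of a next step computed alike, add the class's median, and the result estimates the B3LYP-D3(BJ)/def2-SVP barrier within an allowance of 0.8 kcal/mol: for eight of ten or more of the counted steps the allowance was enough. The bare distance between this step's two barriers is 2.6 kcal/mol; the sum with the median, 24.9 kcal/mol, is 0.1 kcal/mol off, within the allowance. The 141 steps counted include this step.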